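Here is the step I have to think through: `C[S:1]Cc1ccoc1.C=CC[CH2:8][Cl:2]>>C=CC[CH2:8][S@@+:1](C)Cc1ccoc1.[Cl-:2]`.

The forecaster pictured S1 coming at C8 from the back, with Cl2 leaving as chloride. I start from that thought and check the drawing. The step drawn here, read from left to right, is a bimolecular alkylation of a sulfide by an alkyl halide to a sulfonium salt. Partner A is `C[S:1]Cc1ccoc1`, which bears S1, and partner B is `C=CC[CH2:8][Cl:2]`, which bears Cl2 and C8.

I read the structures next. S1 carries a methyl group and a furan-methyl group. C8 is a methylene end that carries Cl2. One further methylene separates C8 from the vinyl group. S1-C8 forms and C8-Cl2 breaks. Two neutral molecules go in. A sulfonium cation and a chloride anion come out. That much I can commit to from the drawing alone.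

Now I follow the forecast. The forecaster reasoned that sulfur would stay a soft nucleophile, well matched to a soft carbon. The forecaster thought the furan-bearing group would slightly lower the availability of the sulfur lone pair. The forecaster reasoned that the vinyl group would give no conjugative help at the transition state. The forecaster assumed that chloride would be a moderate leaving group.

Then the shape. The forecaster reasoned that making two ions from two neutrals should place the transition state close to the midpoint. It expected C8-Cl2 to be strongly stretched, and it expected S1-C8 to remain clearly longer than in the product. The forecaster concluded that the transition state would be central.

Then the height. The forecaster reasoned that neutral sulfides should react slowly with primary chlorides. It argued that bond reorganization and charge separation would stay costly even when counted from the encounter complex.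

I open the calculation now and take one question at a time. I begin with the saddle point itself, which has a single imaginary frequency of 385i cm-1 and an angle S1-C8-Cl2 of 162° at the transition state. S1-C8 makes up 48% of the stretching of the two forming and breaking bonds in the imaginary mode, and C8-Cl2 makes up 52% of the stretching of the two forming and breaking bonds in the imaginary mode.

I take the breaking bond now. The optimised structures give a C8-Cl2 distance of 1.84 Å at the reactant end of the path and a C8-Cl2 distance of 2.41 Å at the transition state. The forecast of 2.35 Å for C8-Cl2 came out 0.06 Å too short, which counts as a hit.

I move to the sulfur side. Here the optimised structures give an S1-C8 distance of 1.83 Å at the product end of the path and an S1-C8 distance of 2.54 Å at the transition state. The forecast of 2.45 Å for S1-C8 came out 0.09 Å too short, which counts as a hit.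

How far have the bonds come? The bond orders are of Wiberg's kind, in the IAO basis and the charges are IAO charges, at B3LYP-D3(BJ)/ma-def2-SVP (with p functions on hydrogen). The saddle point has an S1-C8 bond order of 0.36 at the transition state and a C8-Cl2 bond order of 0.42. S1-C8 stands at 38% of its change in bond order, and C8-Cl2 stands at 56% of its change in bond order. The two forming and breaking bonds have made 47% of their change in bond order on average. The calculation also has a synchronicity of 0.81 at the transition state. The blind forecast that the transition state would be central holds: the saddle point is central. Along the path the bonds change in one stage.

I go through the atoms one by one. For S1 I note a charge of 0.03 e on S1 at the reactant end of the path and then a charge of 0.24 e on S1 at the transition state. For C8 I note a charge of -0.19 e on C8 at the reactant end of the path and then a charge of -0.09 e on C8 at the transition state. For Cl2 I note a charge of -0.19 e on Cl2 at the reactant end of the path and then a charge of -0.67 e on Cl2 at the transition state.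

Which orbital pair faces the smaller gap? The gap from the HOMO of partner A to the LUMO of partner B at B3LYP-D3(BJ)/ma-def2-SVP (with p functions on hydrogen), 6.1 eV, is smaller than the gap from the HOMO of partner B to the LUMO of partner A at B3LYP-D3(BJ)/ma-def2-SVP (with p functions on hydrogen), 7.1 eV.

I am ready for energies, so I fix the convention. Unless something else is named, an energy here is a free energy (low modes after Grimme, 1 atm) at ωB97M-V/def2-TZVP on geometries from B3LYP-D3(BJ)/ma-def2-SVP (with p functions on hydrogen) in a conductor-like polarizable continuum model of acetonitrile, and a barrier is counted from the complex of the two partners; the geometries were optimised in that medium too.

What does it cost to bend the two partners into shape? The 0.5 kcal/mol of electronic energy to distort partner A, the 25.6 kcal/mol of electronic energy to distort partner B and the electronic interaction energy of -13.3 kcal/mol between them add up to the barrier of 12.8 kcal/mol in electronic energy above the separated molecules at B3LYP-D3(BJ)/ma-def2-SVP (with p functions on hydrogen) in a conductor-like polarizable continuum model of acetonitrile.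

The two ends of the path are linked by a reaction energy of 0.5 kcal/mol in free energy (low modes after Grimme, 1 atm) between the minima at the two ends of the path at ωB97M-V/def2-TZVP//B3LYP-D3(BJ)/ma-def2-SVP (with p functions on hydrogen) in a conductor-like polarizable continuum model of acetonitrile.

I arrive at the number I came for, a barrier of 26.5 kcal/mol in free energy (low modes after Grimme, 1 atm) above the complex of the two partners at ωB97M-V/def2-TZVP//B3LYP-D3(BJ)/ma-def2-SVP (with p functions on hydrogen) in a conductor-like polarizable continuum model of acetonitrile. The blind forecast of 26.0 kcal/mol for the barrier in free energy (low modes after Grimme, 1 atm) above the complex of the two partners at ωB97M-V/def2-TZVP//B3LYP-D3(BJ)/ma-def2-SVP (with p functions on hydrogen) in a conductor-like polarizable continuum model of acetonitrile came out 0.5 kcal/mol too low, which counts as a hit.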